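How do I read this step from its structures, and how far is its reaction energy corrected?

Start with the groups on the reacting atoms in `[CH:6]#[N+:1][CH2-:9].CN(C)/[CH:2]=[CH:5]/C#N>>CN(C)[C@H:2]1[CH:6]=[N:1][CH2:9][C@@H:5]1C#N`.

As drawn, from left to right, this step is a 1,3-dipolar cycloaddition of a nitrile ylide to an alkene.

The left side holds two molecules. The ylide is a chain of three atoms: C6 at one end carries a single hydrogen, N1 in the middle bears the formal positive charge, and C9 at the other end is a methylene carbon with the formal negative charge. The alkene has a double bond between C2 and C5, with one hydrogen on each of these carbons. C2 carries the dimethylamino group, and C5 carries the cyano group.

The right side holds one molecule, neutral as drawn, with a five-membered ring that contains one nitrogen. The ylide supplies C6, N1 and C9 to that ring, and the alkene supplies C2 and C5. Two new bonds join the partners: C6-C2 forms at one end of the ylide, and C9-C5 forms at the other. C2-C5 drops to a single bond. The triple bond of the ylide appears as a double bond on the right, and both formal charges are gone. C2 and C5 are stereocentres in the product as drawn.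

The level is B3LYP-D3(BJ)/def2-SVP in the gas phase, for geometries and harmonic frequencies too; the class is one in which two molecules become one; for both reaction energies the reactant side's energy is taken off the product side's: a difference between the separate, relaxed molecules of the two sides.

In electronic energy the reaction energy is -55.8 kcal/mol, with zero-point energy -49.9 kcal/mol: this step's correction comes to +5.9 kcal/mol.

Every vibration keeps some energy even at absolute zero, its zero-point energy; two molecules end as one, so free motion has turned into further vibrations, and the product side holds more zero-point energy.

Class aside, over 22,029 computed steps in which two molecules become one, none larger than 28 non-hydrogen atoms, the median of the corrections is +4.5 kcal/mol and four in five fall between +3.4 kcal/mol and +5.6 kcal/mol; without a class to go by, the estimate is the electronic reaction energy plus 4.5 kcal/mol, give or take 1.1 kcal/mol. That margin comes from the classes counted, most of them cycloadditions, and holds less often outside them.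

In this one class 262 steps are counted: median correction +6.1 kcal/mol, four fifths of them between +5.6 kcal/mol and +6.6 kcal/mol; this step's own correction lies inside that range.

The class's rule gives a further step's reaction energy with zero-point energy as its electronic reaction energy plus 6.1 kcal/mol, give or take 0.5 kcal/mol, that range's farthest reach from its median; the two margins come from how far the corrections scatter; the error of the level itself is in neither.

On this step the coarser rule gives -51.3 kcal/mol against -49.9 kcal/mol computed: 1.4 kcal/mol apart, outside the coarser rule's margin of 1.1 kcal/mol.

With the class known, -55.8 kcal/mol plus 6.1 kcal/mol comes to -49.7 kcal/mol, which leaves 0.2 kcal/mol to the computed -49.9 kcal/mol, inside the class's margin of 0.5 kcal/mol; the nearer estimate is the class's. This step's electronic reaction energy is better taken from ωB97M-V/def2-TZVP, which on the same geometries gives -64.8 kcal/mol.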